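Look at the reaction as it is drawn: `[CH2:2]=[NH+:1][CH2-:5].C[Si](C)(C)OC[C:3]#[CH:9]>>C[Si](C)(C)OC[C:3]1=[CH:9][CH2:2][NH:1][CH2:5]1`. The forecaster thought of a very reactive ylide meeting an essentially unactivated alkyne. As drawn, from left to right, this step is a 1,3-dipolar cycloaddition of an azomethine ylide to an alkyne. Partner A is `[CH2:2]=[NH+:1][CH2-:5]`, which bears N1, C2 and C5, and partner B is `[CH:9]#[C:3]CO[Si](C)(C)C`, which bears C3 and C9.

What can you read straight off the drawing? In partner A, N1 stands between two carbons, doubly bonded to C2 and singly bonded to C5, with a formal plus on N1 and a formal minus on C5. In partner B, C3 and C9 share a triple bond. C9 is the terminal carbon and carries a hydrogen, while C3 carries the arm made of a methylene group, an oxygen and a trimethylsilyl group. Two bonds form, C2-C9 and C5-C3, and they close a five-membered ring of N1, C2, C9, C3 and C5. C2-N1 drops to a single bond, and the triple bond between C3 and C9 ends as the double bond of the ring.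

Now put yourself in the forecaster's chair. How high should the barrier be? The forecaster reasoned that the frontier orbitals of partner A would lie high in energy. It reasoned that the arm on C3 would polarize the alkyne only weakly. The forecaster expected the barrier to rest mainly on the reactivity of partner A itself.

And the transition state? The forecaster reasoned that so exothermic a step should reach it early. Both forming bonds should still be long at that point. Which one should be the shorter? The forecaster expected C2-C9 to be shorter than C5-C3. It reasoned that the unsubstituted carbon C9 would be easier to reach than C3. It thought that the arm on C3 would get in the way of the approach.

Now you can open the calculation. Energies are given in enthalpy at ωB97M-V/def2-TZVP//B3LYP-D3(BJ)/def2-SVP in the gas phase and a barrier is counted from the separated molecules, unless something else is named. Start with the two ends of the step, where the calculation gives a -84.4 kcal/mol reaction energy at ωB97M-V/def2-TZVP//B3LYP-D3(BJ)/def2-SVP in the gas phase, in enthalpy, between the separate, relaxed molecules of the two sides. Then comes the pass between those ends: how high is it? The first figure for the climb is a barrier of 2.3 kcal/mol at ωB97M-V/def2-TZVP//B3LYP-D3(BJ)/def2-SVP in the gas phase, in enthalpy, above the complex of the two partners. The second figure is a barrier of -0.1 kcal/mol at ωB97M-V/def2-TZVP//B3LYP-D3(BJ)/def2-SVP in the gas phase, in enthalpy, above the separated molecules. The blind forecast of 5.5 kcal/mol for the barrier in enthalpy above the separated molecules at ωB97M-V/def2-TZVP//B3LYP-D3(BJ)/def2-SVP in the gas phase turned out 5.6 kcal/mol too high. The minus sign means that the saddle point lies below the separated molecules, which first bind to a complex 2.4 kcal/mol below them.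

What does a surrounding medium do to the barrier? At B3LYP-D3(BJ)/def2-SVP, in electronic energy, a conductor-like polarizable continuum model of acetonitrile in place of the gas phase raises the barrier, counted from the separated molecules, by 1.3 kcal/mol. For a second medium, at B3LYP-D3(BJ)/def2-SVP, in electronic energy, a conductor-like polarizable continuum model of toluene in place of the gas phase moves the barrier, counted from the separated molecules, by 0.8 kcal/mol: the two values count as about the same.

Let us go to the saddle point itself, where the reacting atoms form a ring of five atoms. How far apart are the carbons that have to bond? On the terminal side, the optimised structure has C2-C9 at 2.53 Å at the transition state. The forecast of 2.22 Å for C2-C9 turned out 0.31 Å too short. On the substituted side, the same structure has C5-C3 at 2.55 Å. The forecast of 2.42 Å for C5-C3 turned out 0.13 Å too short, which counts as a hit. For scale, look at the finished ring, which has C2-C9 at 1.51 Å at the product end of the path and C5-C3 at 1.52 Å.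

Distances are one measure, and electrons are another. By bond order is meant the Wiberg bond order in the IAO basis, by charge the IAO charge, at B3LYP-D3(BJ)/def2-SVP. The new links at the saddle point carry a C2-C9 bond order of 0.20 at the transition state and a C5-C3 bond order of 0.18. What about the bonds the partners bring with them? There you find a C2-N1 bond order of 1.37, a C9-C3 bond order of 2.66 and an N1-C5 bond order of 1.36.

Charges come next, each read against its own starting value. In partner A, the calculation puts -0.36 e on C2 at the reactant end of the path and -0.30 e on C2 at the transition state. In partner B, the terminal carbon has -0.24 e on C9 at the reactant end of the path and -0.26 e on C9 at the transition state.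

How do the bonds move along the path? Along the path the bonds change in one stage, and along the path C2-C9 and C5-C3 change together. The computed path also gives a synchronicity of 0.96 at the transition state. How much of the journey has been covered at the saddle point? C2-C9 has covered 16% of the way to its product bond order at the transition state, and C5-C3 has covered 15% of the way to its product bond order. The two forming bonds have made 16% of their change in bond order on average. Where, then, does the saddle point stand on the path? The blind forecast that the transition state would be early holds: the transition state is early.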